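`C[S@:6](=[O:3])[CH2:9]/[CH:2]=[CH:7]/c1ccccn1`

On the sulfur S6 of `C[S@:6](=[O:3])[CH2:9]/[CH:2]=[CH:7]/c1ccccn1` sit a methyl group, the oxygen O3 and the methylene carbon C9. At the other end of the three-carbon chain, C7 carries one hydrogen and a pyridine ring, joined through the ring carbon next to the ring nitrogen. Between them stands C2, which bears one hydrogen and is joined to C7 by a double bond drawn with trans geometry. S6 is drawn as a stereocentre. With its reacting atoms labelled, the reaction is `C[S@:6](=[O:3])[CH2:9]/[CH:2]=[CH:7]/c1ccccn1>>C[S:6][O:3][C@H:7](c1ccccn1)[CH:2]=[CH2:9]`. As drawn, from left to right, this step is a [2,3]-sigmatropic rearrangement of an allylic sulfoxide or selenoxide (the Mislow-Evans type).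

Five bonds change across the step. No bond of the pyridine ring or of the methyl group is among them. The new bond C7-O3 forms, joining the sulfoxide oxygen to the carbon that carries the pyridine ring. C9-S6 breaks, which detaches the methylene carbon from the sulfur. C2-C9 rises to a double bond, C7-C2 drops to a single bond, and S6-O3 drops to a single bond. At the saddle point the reacting atoms C7, C2, C9, S6 and O3 form a ring of five atoms. What is new in `[CH2:9]=[CH:2][C@H:7]([O:3][S:6]C)c1ccccn1` is the link from S6 through O3 to C7: S6 now bears the methyl group and O3, C7 is a stereocentre bearing O3, the pyridine ring, C2 and one hydrogen, and C9 is the methylene end of a terminal double bond.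

Counted from the reactant at its lowest located minimum: electronic energies, gas phase, geometries from B3LYP-D3(BJ)/def2-SVP throughout. This step's barrier reads 13.6 kcal/mol at B3LYP/def2-SVP and 12.4 kcal/mol at B3LYP-D3(BJ)/def2-SVP, a move by -1.2 kcal/mol. The class's own record, 99 steps computed alike: a median move of -0.8 kcal/mol, eight of ten from -1.5 kcal/mol to +0.1 kcal/mol: this step lies inside that span. For a next step of this class computed alike: add the class's median to the barrier at B3LYP/def2-SVP and allow for 0.9 kcal/mol: in eight of ten or more of these steps the sum lay that near the barrier at B3LYP-D3(BJ)/def2-SVP. For this step too the sum came within the allowance: 12.8 kcal/mol, 0.4 kcal/mol from its barrier at B3LYP-D3(BJ)/def2-SVP; taken as it is, the barrier at B3LYP/def2-SVP misses that at B3LYP-D3(BJ)/def2-SVP by 1.2 kcal/mol; this step is itself among the 99 steps counted. With the geometries unchanged, a better level, ωB97M-V/def2-TZVP, gives this step a barrier of 25.8 kcal/mol.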